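A forecaster given only the drawn structures of this step could see the two molecules, the labelled atoms and the list of bonds that change; it could see no energy, no length and no orbital of the calculation. Partner A is `[CH2:1]=[CH:8]/[CH:3]=[CH:7]\OC`, which bears C1, C3, C7 and C8, and partner B is `C/[CH:5]=[CH:9]/C#N`, which bears C5 and C9. C7 and C1 are the two ends of the four-carbon chain of partner A, and C7 carries the methoxy group. In partner B, C5 carries the methyl group and C9 the cyano group. C1-C5 and C7-C9 are the new bonds, and they close a six-membered ring. C8-C3 rises to a double bond, while C1-C8, C3-C7 and C5-C9 each drop to a single bond.

The forecaster reasoned that the methoxy group would raise the occupied frontier orbital of partner A. It reasoned that the cyano group would lower the empty frontier orbital of partner B. The forecaster expected C1 to carry the largest amplitude of the occupied orbital and C5 the largest of the empty one. It concluded that the pairing of these two carbons should give a clearly asynchronous transition state. The forecaster expected C1-C5 to be the shorter forming bond and C7-C9 to be stretched further by the substituents on that pair. The forecaster reasoned that an entropic penalty for bringing two molecules together at standard concentration would come on top of the electronic barrier. The transition state should sit at a central position along the path.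

In the calculation the saddle point has a single imaginary frequency of 522i cm-1, and the path has a single stage. The next question is the energy of the step. Barriers are counted from the separated molecules; unless something else is named they are given in free energy (low modes after Grimme, 1 M), in the gas phase, at ωB97M-V/def2-TZVP//B3LYP-D3(BJ)/def2-SVP. Across the step there is a reaction energy in free energy (low modes after Grimme, 1 M) between the separate, relaxed molecules of the two sides at ωB97M-V/def2-TZVP//B3LYP-D3(BJ)/def2-SVP in the gas phase that comes to -24.0 kcal/mol. The climb to the saddle point comes out as a barrier of 37.4 kcal/mol in free energy (low modes after Grimme, 1 M) above the separated molecules at ωB97M-V/def2-TZVP//B3LYP-D3(BJ)/def2-SVP in the gas phase. The blind forecast of 29.0 kcal/mol for the barrier in free energy (low modes after Grimme, 1 M) above the separated molecules at ωB97M-V/def2-TZVP//B3LYP-D3(BJ)/def2-SVP in the gas phase came out 8.4 kcal/mol too low.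

The ring closes with C1-C5 measuring 1.53 Å at the product end of the path and C7-C9 measuring 1.55 Å. The optimised saddle point has C1-C5 measuring 1.92 Å at the transition state. The forecast of 2.20 Å for C1-C5 came out 0.28 Å too long. The other forming bond appears as C7-C9 measuring 2.72 Å. The forecast of 2.62 Å for C7-C9 came out 0.10 Å too short, which counts as a hit.

For the frontier orbitals, the gap from the HOMO of partner A to the LUMO of partner B at B3LYP-D3(BJ)/def2-SVP, 4.1 eV, is smaller than the gap from the HOMO of partner B to the LUMO of partner A at B3LYP-D3(BJ)/def2-SVP, 7.0 eV. The charges are IAO charges and the bond orders are of Wiberg's kind, in the IAO basis, at B3LYP-D3(BJ)/def2-SVP. Within partner A the saddle point has a C8-C3 bond order of 1.41 at the transition state, a C1-C8 bond order of 1.34 and a C3-C7 bond order of 1.45. Partner B has a C5-C9 bond order of 1.32. Between the partners, partner A has given up 0.20 e of charge at the transition state, and partner B has taken up 0.20 e of charge at the transition state. The new bonds themselves carry a C1-C5 bond order of 0.56 at the transition state and a C7-C9 bond order of 0.20. C1-C5 has made 56% of its change in bond order, and C7-C9 has made 21% of its change in bond order. Of the stretching of the two forming bonds in the imaginary mode, C1-C5 makes up 86%. On average the two forming bonds stand at 39% of their change in bond order at the transition state. As to where the saddle point sits on the path, the blind forecast that the transition state would be central does not hold: the transition state is early.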